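`Fc1cc(F)cc([C:8]2([C:4](=[O:6])[N-:5][Br:7])CCC2)c1`

Note to self on what I mean when I write "the barrier".

Start with the drawing. C4 is a carbonyl carbon, double-bonded to O6 and single-bonded to N5. N5 carries the formal negative charge and also the bromine, Br7. On its other side C4 is attached to C8. The molecule holds a four-membered carbon ring and a phenyl ring with two fluorines. C8 is a member of the carbon ring, bears the phenyl ring as well, and has no hydrogen. The whole step as drawn: `Fc1cc(F)cc([C:8]2([C:4](=[O:6])[N-:5][Br:7])CCC2)c1>>Fc1cc(F)cc([C:8]2([N:5]=[C:4]=[O:6])CCC2)c1.[Br-:7]`.

The step drawn here, read from left to right, is a Hofmann rearrangement of an N-haloamide anion to an isocyanate and a halide ion.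

Reading across the arrow, C8-N5 forms, C8-C4 breaks and N5-Br7 breaks. C4-N5 rises to a double bond, and Br7 leaves as the bromide ion, taking the negative charge with it. So C8 moves from C4 to N5, with its carbon ring and phenyl ring intact.

How high does the saddle point of this step stand above the anion? What becomes of that height when the kind of energy changes? And which of those numbers do I mean when I say "the barrier"?

Unless something else is named, an energy here is an electronic energy at ωB97M-V/def2-TZVP on geometries from B3LYP-D3(BJ)/ma-def2-SVP (with p functions on hydrogen) in a conductor-like polarizable continuum model of water and a barrier is counted from the reactant at its lowest located minimum; the geometries were optimised in that medium too.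

On that footing the step has a barrier that comes to 19.8 kcal/mol in electronic energy above the reactant at its lowest located minimum at ωB97M-V/def2-TZVP//B3LYP-D3(BJ)/ma-def2-SVP (with p functions on hydrogen) in a conductor-like polarizable continuum model of water.

Now the kinds of energy, one at a time, with the same saddle point throughout. Zero-point energy is the vibrational energy that a molecule keeps even at absolute zero.

With that term included, the step has a barrier that comes to 18.2 kcal/mol in electronic energy with zero-point energy above the reactant at its lowest located minimum at ωB97M-V/def2-TZVP//B3LYP-D3(BJ)/ma-def2-SVP (with p functions on hydrogen) in a conductor-like polarizable continuum model of water. As a correction on its own, going from electronic energy to electronic energy with zero-point energy at B3LYP-D3(BJ)/ma-def2-SVP (with p functions on hydrogen) in a conductor-like polarizable continuum model of water lowers the barrier, counted from the reactant at its lowest located minimum, by 1.6 kcal/mol.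

Enthalpy is the next kind, and there the step has a barrier that comes to 18.5 kcal/mol in enthalpy above the reactant at its lowest located minimum at ωB97M-V/def2-TZVP//B3LYP-D3(BJ)/ma-def2-SVP (with p functions on hydrogen) in a conductor-like polarizable continuum model of water. As a correction, going from electronic energy to enthalpy at B3LYP-D3(BJ)/ma-def2-SVP (with p functions on hydrogen) in a conductor-like polarizable continuum model of water lowers the barrier, counted from the reactant at its lowest located minimum, by 1.3 kcal/mol.

Free energy comes after that, with a barrier that comes to 17.6 kcal/mol in free energy (harmonic, 1 atm) above the reactant at its lowest located minimum at ωB97M-V/def2-TZVP//B3LYP-D3(BJ)/ma-def2-SVP (with p functions on hydrogen) in a conductor-like polarizable continuum model of water.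

The treatment of low modes is the next switch, and it brings a barrier that comes to 17.7 kcal/mol in free energy (low modes after Grimme, 1 atm) above the reactant at its lowest located minimum at ωB97M-V/def2-TZVP//B3LYP-D3(BJ)/ma-def2-SVP (with p functions on hydrogen) in a conductor-like polarizable continuum model of water.

The standard state is the final switch. The harmonic treatment there gives a barrier that comes to 17.6 kcal/mol in free energy (harmonic, 1 M) above the reactant at its lowest located minimum at ωB97M-V/def2-TZVP//B3LYP-D3(BJ)/ma-def2-SVP (with p functions on hydrogen) in a conductor-like polarizable continuum model of water. The low-mode treatment at that same standard state gives a barrier that comes to 17.7 kcal/mol in free energy (low modes after Grimme, 1 M) above the reactant at its lowest located minimum at ωB97M-V/def2-TZVP//B3LYP-D3(BJ)/ma-def2-SVP (with p functions on hydrogen) in a conductor-like polarizable continuum model of water.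

Where does the step lead?

The path shows a reaction energy that comes to -40.5 kcal/mol in electronic energy between the minima at the two ends of the path at ωB97M-V/def2-TZVP//B3LYP-D3(BJ)/ma-def2-SVP (with p functions on hydrogen) in a conductor-like polarizable continuum model of water.

The path shows a reaction energy that comes to -43.1 kcal/mol in electronic energy between the minima at the two ends of the path at B3LYP-D3(BJ)/ma-def2-SVP (with p functions on hydrogen) in a conductor-like polarizable continuum model of water.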